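`C(=O)(O)[C@H]1C[C@H]1[C:1](C[C@H]1c2ccccc2OCC1)N.C(OC)(=O)[CH:4]=[CH2:7]`

Student: How do I think through this step between the substrate and the methyl acrylate?

Tutor: Let us take one pointed question: how far apart are C1 and C7 in the transition state, and how large is the barrier? Begin with the drawing: `C(=O)(O)[C@H]1C[C@H]1[C:1](C[C@H]1c2ccccc2OCC1)N.C(OC)(=O)[CH:4]=[CH2:7]>>OC(=O)[C@@H]1[C@H]([C@:1](C[C@@H]2CCOc3ccccc23)(N)[CH2:7][CH:4]C(=O)OC)C1`.

The step is an addition of a carbon radical to an alkene that carries an acceptor group.

Now read the structures atom by atom. C1 carries the amino group and two carbon substituents. One substituent is a three-membered carbon ring bearing the carboxylic acid group. The other is a methylene group linked to a ring system that holds an ether oxygen. In the methyl acrylate, C4 bears the ester group and C7 is the methylene end of the double bond.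

One bond forms here, C1-C7. C7-C4 becomes single. Two questions are open. How far apart are C1 and C7 at the saddle point, and how long is C7-C4 there?

The optimised transition state has C1-C7 of length 2.28 Å in the transition state and a C7-C4 distance of 1.36 Å at the saddle. Set beside it the other two pictures of C7-C4, with C7-C4 at 1.32 Å at the path's reactant end and a C7-C4 distance of 1.48 Å in the path's last minimum. The new bond in the product has a C1-C7 separation of 1.57 Å at the path's product end.

Now for the energy. The energies and structures were obtained with OrbMol v2, a neural network potential. For the numbers below, values are gas-phase electronic energy, counted from the complex of both partners. How high is the climb? The calculation gives a barrier that comes to 5.6 kcal/mol. And where does the step end? This step has a reaction energy that comes to -11.5 kcal/mol between the minima at either end. The barrier starts from a single arrangement and conformer of the partners, and a lower one may exist. The potential was built to copy ωB97M-V/def2-TZVPD.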